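`CO[C@H:5]([CH:4]=[CH2:7])[CH2:6][C:1](Cl)=[CH2:8]`

Start with the ring of six reacting atoms at the saddle point of this step, C7, C4, C5, C6, C1 and C8, and keep the drawn reaction in front of you: `CO[C@H:5]([CH:4]=[CH2:7])[CH2:6][C:1](Cl)=[CH2:8]>>CO/[CH:5]=[CH:4]\[CH2:7][CH2:8][C:1](Cl)=[CH2:6]`. In the reactant, these atoms make up an open chain, with C7 and C8 at its two ends. C5 carries the methoxy group, and C1 carries the chlorine. What must change? Look at the ends of the chain: C7-C8 forms. Now look at its middle: C5-C6 breaks. C4-C5 rises to a double bond, and so does C6-C1. C7-C4 drops to a single bond, and so does C1-C8. The step drawn here, read from left to right, is a Cope rearrangement.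

The saddle point and the minima on both sides were optimised at B3LYP-D3(BJ)/def2-SVP, and at that saddle point the ring has the chair shape. Every other level you meet here is a single point on those geometries. So what is open? How far does the barrier shift from level to level, and how high is it at each one?

Energies are given in electronic energy at B3LYP-D3(BJ)/def2-SVP in the gas phase and a barrier is counted from the reactant at its lowest located minimum, unless something else is named. Begin with the change of basis set: from B3LYP-D3(BJ)/def2-SVP to B3LYP-D3(BJ)/def2-TZVP//B3LYP-D3(BJ)/def2-SVP the barrier, counted from the reactant at its lowest located minimum, moves by 0.9 kcal/mol: the two values count as about the same; both barriers are in electronic energy in the gas phase. Now take the change of functional, with the basis set kept: from B3LYP-D3(BJ)/def2-SVP to ωB97X-D/def2-SVP//B3LYP-D3(BJ)/def2-SVP the barrier, counted from the reactant at its lowest located minimum, rises by 6.8 kcal/mol; both barriers are in electronic energy in the gas phase.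

And the barriers themselves, in that order? With the saddle point and the minima on both sides kept as optimised at B3LYP-D3(BJ)/def2-SVP, the barrier in electronic energy above the reactant at its lowest located minimum in the gas phase comes to 30.7 kcal/mol at B3LYP-D3(BJ)/def2-SVP, 31.6 kcal/mol at B3LYP-D3(BJ)/def2-TZVP and 37.5 kcal/mol at ωB97X-D/def2-SVP.

Now turn to the two ends of the step. How do reactant and product stand to each other? The calculation places a reaction energy of -4.1 kcal/mol in electronic energy between the reactant and the product, each at its lowest located minimum at B3LYP-D3(BJ)/def2-SVP in the gas phase. Next comes a reaction energy of -3.0 kcal/mol in electronic energy between the reactant and the product, each at its lowest located minimum at B3LYP-D3(BJ)/def2-TZVP//B3LYP-D3(BJ)/def2-SVP in the gas phase. Beside these stands a reaction energy of -3.9 kcal/mol in electronic energy between the reactant and the product, each at its lowest located minimum at ωB97X-D/def2-SVP//B3LYP-D3(BJ)/def2-SVP in the gas phase.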